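`CC(C)C/[C:4](=[CH:2]/[O:8][C:6](C)=O)[C:3](C)=[O:9]>>CC(C)C/[C:4]([CH:2]=[O:8])=[C:3](\C)[O:9][C:6](C)=O`

`C[C:6](=O)[O:8]/[CH:2]=[C:4](/c1ccncc1)[C:3](C)=[O:9]>>C[C:6](=O)[O:9]/[C:3](C)=[C:4](/c1ccncc1)[CH:2]=[O:8]`

Taken from left to right as drawn, the one reaction is a 1,5-shift of an acyl group between the two oxygens of an enol ester of a 1,3-dicarbonyl compound and so is the other.

The isobutyl member and the 4-pyridyl member share one frame: the chain O8, C2, C4, C3, O9, an acetyl group with C6 as its carbonyl carbon, a hydrogen on C2 and a methyl group on C3. Take the left-hand side of each first. The acetyl group sits on O8, which makes an enol ester. C2 and C4 are joined by a double bond, and C3 and O9 form a ketone carbonyl. Now the right-hand side of each. The acetyl group sits on O9, so the enol ester now lies at the C3 end of the chain, and C2 and O8 form an aldehyde. For both members the bond O9-C6 forms and the bond O8-C6 breaks. In the chain, C3-C4 rises to a double bond and C2-O8 rises to a double bond. O9-C3 drops to a single bond and C4-C2 drops to a single bond. One group separates the two members, the substituent on C4. In the isobutyl member it is an isobutyl group, joined to C4 through its methylene carbon. In the 4-pyridyl member it is a pyridine ring, joined to C4 through the ring carbon across from the nitrogen. On both sides of each reaction that group sits on C4, an atom whose bonds change.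

The structures of reactants and products were optimised once, at B3LYP-D3(BJ)/def2-SVP, and both levels use them; for both members the reaction energy is taken between the reactant and the product, each at its lowest located minimum, right-hand side less left-hand side; gas phase and electronic energy are common to the four reaction energies; lower means further towards the negative; at 1.0 kcal/mol or less apart, two reaction energies are too close to call.

At B3LYP/def2-SVP the reaction energy of the isobutyl member is 5.5 kcal/mol and that of the 4-pyridyl member 4.4 kcal/mol; the two differ by 1.1 kcal/mol, with the 4-pyridyl member the lower.

For the reaction energy at B3LYP-D3(BJ)/def2-SVP the calculation returns 3.1 kcal/mol for the isobutyl member and 2.6 kcal/mol for the 4-pyridyl member, 0.5 kcal/mol from each other: no lower member is named.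

On paper, the 4-pyridyl member's reaction forwards and the isobutyl member's backwards add up to an exchange, whose energy is the 4-pyridyl member's reaction energy less the isobutyl member's.

As the level changes, the isobutyl member's reaction energy shifts by -2.4 kcal/mol, the 4-pyridyl member's by -1.8 kcal/mol; with its sign, the difference is -1.1 kcal/mol before and -0.5 kcal/mol after the change, 0.6 kcal/mol apart.

For 311 pairs from 235 reactions of the class, this change of level shifts a reaction energy by 0.6 kcal/mol and the difference within a pair by 0.3 kcal/mol, median sizes; in eight pairs out of ten the difference changes by at most 1.0 kcal/mol; a lower member is named at B3LYP/def2-SVP in 104 pairs; at B3LYP-D3(BJ)/def2-SVP that member stays lower in 61, gives way in 2, and the call is too close in 41; this pair was itself counted.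

If a further pair from the class is to be judged, the difference at B3LYP/def2-SVP serves as the estimate at B3LYP-D3(BJ)/def2-SVP, to within 1.0 kcal/mol eight times out of ten; of the 104 ranked pairs the ranking survives in 61; for a single reaction energy the median shift is 0.6 kcal/mol, two times the difference's 0.3 kcal/mol or more; the counts compare one setting with the other and give no verdict on either level.

This pair: a change of 0.6 kcal/mol in the difference, within the 1.0 kcal/mol that covers eight pairs in ten; at B3LYP/def2-SVP the lower reaction energy belongs to the 4-pyridyl member; at B3LYP-D3(BJ)/def2-SVP the call is too close.

How often such an estimate holds was counted on some computed cases of the class; for further cases it may hold less often.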